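`CC/[CH:7]=[N+:5](/C)[O-:2].FC(F)C[C:1]#[CH:8]>>CC[C@H:7]1[N:5](C)[O:2][C:1](CC(F)F)=[CH:8]1`

`C=C/[CH:7]=[N+:5](/C)[O-:2].FC(F)C[C:1]#[CH:8]>>C=C[C@@H:7]1[N:5](C)[O:2][C:1](CC(F)F)=[CH:8]1`

The two reactions drawn here belong to one class: read from left to right, each is a 1,3-dipolar cycloaddition of a nitrone to an alkyne.

The single change between the two structures is the group on C7: an ethyl group in the ethyl member, a vinyl group in the vinyl member. This group sits directly on a reacting atom: C7 is the nitrone carbon, and it gains a bond in the reaction. In each nitrone, C7 also carries one hydrogen and is double-bonded to N5. N5 bears a methyl group and a formal positive charge, and O2, singly bonded to N5, bears the formal negative charge. The second molecule is identical in both members: a terminal alkyne whose end carbon C8 carries a hydrogen and whose inner carbon C1 carries a methylene group joined to a difluoromethyl end. In both reactions two bonds form, C7-C8 and O2-C1, and no bond breaks as drawn. C7-N5 drops to a single bond, and the triple bond C8-C1 drops to a double bond. Each product is a neutral five-membered ring running through C7, N5, O2, C1 and C8. In it N5 keeps its methyl group, C1 keeps its difluorinated side chain, and C7 is a ring stereocentre holding the ethyl or vinyl group and one hydrogen. The double bond of the vinyl group stands unchanged in the product of the vinyl member.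

The barriers are given in electronic energy, in the gas phase; the two barriers have the same kind of zero: the separated molecules; gaps of 1.0 kcal/mol or less are left uncalled; both levels use one set of geometries, optimised at B3LYP-D3(BJ)/def2-SVP. At B3LYP-D3(BJ)/def2-SVP the calculation gives 5.8 kcal/mol for the ethyl member and 7.3 kcal/mol for the vinyl member; between the two lies a gap of 1.5 kcal/mol, the ethyl member being the lower. For the ethyl member the barrier at ωB97M-V/def2-TZVP is 11.2 kcal/mol, for the vinyl member it is 11.9 kcal/mol; at 0.7 kcal/mol apart the two are too close to call. With the change of level the ethyl member's barrier moves by +5.4 kcal/mol and the vinyl member's by +4.6 kcal/mol; taken as the vinyl member's barrier less the ethyl member's, the gap is +1.5 kcal/mol at B3LYP-D3(BJ)/def2-SVP and +0.7 kcal/mol at ωB97M-V/def2-TZVP, a move of 0.8 kcal/mol. Taking the counted pairs of the class together, 326 pairs of 329 reactions, a single barrier moves by a median of 4.8 kcal/mol, the gap of a pair by a median of 0.5 kcal/mol, signs left aside; eight of ten gaps stay within 0.9 kcal/mol; where the gap is called at B3LYP-D3(BJ)/def2-SVP, in 221 pairs, the order holds at ωB97M-V/def2-TZVP in 181, turns in 1 and is too close to call in 39; the count takes in this pair too. With a further pair of the class in view, the gap at ωB97M-V/def2-TZVP is usually found within 0.9 kcal/mol of the gap at B3LYP-D3(BJ)/def2-SVP; against a gap's 0.5 kcal/mol, a barrier's own median move is 4.8 kcal/mol: twice as much or more; how true either level is lies outside these numbers. With 0.8 kcal/mol, the move of this pair's gap lies within the allowance of 0.9 kcal/mol; and the order that is called at B3LYP-D3(BJ)/def2-SVP cannot be called at ωB97M-V/def2-TZVP.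

How often such an estimate holds was counted on some computed cases of the class; for further cases it may hold less often.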